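`CS[C:9](=[S:7])[O:6][CH2:8][CH2:2]CC#N>>CS[C:9]([SH:7])=[O:6].N#CC[CH:2]=[CH2:8]`

`CS[C:9](=[S:7])[O:6][CH2:8][CH2:2]C1CC1>>CS[C:9]([SH:7])=[O:6].C1CC1[CH:2]=[CH2:8]`

The two reactions drawn here belong to one class: read from left to right, each is a Chugaev elimination.

The cyanomethyl member and the cyclopropyl member share one reacting framework. Each reactant is a methyl xanthate ester: C9 carries a methylthio group, a double bond to S7 and a single bond to O6; O6 is bonded to the methylene carbon C8, and C8 to C2, which bears H2. In both reactions the bond H2-S7 forms, while H2-C2 and C8-O6 break. C2-C8 rises to a double bond, O6-C9 rises to a double bond and C9-S7 drops to a single bond. The atoms H2, S7, C9, O6, C8 and C2 make up the ring of six atoms at the transition state. The one group that differs sits on C2, an atom whose bond to H2 breaks. In the cyanomethyl member this group is a methylene carbon bearing a cyano group. In the cyclopropyl member it is a ring of three carbons, attached through one ring carbon. Each reaction gives two products. One is common to both members: a carbonyl compound in which C9 bears the methylthio group, a double bond to O6 and the thiol group S7-H2. The other is a terminal alkene with its double bond between C2 and C8 and the varied group on C2.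

No lower barrier is named where the two lie within 1.0 kcal/mol; every barrier below is computed at B3LYP-D3(BJ)/def2-SVP in the gas phase; the zero of both barriers is the reactant at its lowest located minimum; the geometries come from B3LYP-D3(BJ)/def2-SVP for both kinds of energy, the harmonic frequencies from the same level; 298.15 K and 1 atm, ideal gas, are the conditions of the free energies.

For the cyanomethyl member the barrier in electronic energy is 41.0 kcal/mol, for the cyclopropyl member it is 39.7 kcal/mol: the cyclopropyl member has the lower barrier, by 1.3 kcal/mol.

In free energy one finds a barrier of 35.1 kcal/mol for the cyanomethyl member and of 34.4 kcal/mol for the cyclopropyl member; at 0.7 kcal/mol apart the two are too close to call.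

The barriers move by -5.9 kcal/mol for the cyanomethyl member and by -5.3 kcal/mol for the cyclopropyl member between electronic energy and free energy: the gap (the cyclopropyl member's barrier less the cyanomethyl member's) goes from -1.3 kcal/mol to -0.7 kcal/mol and so moves by 0.6 kcal/mol.

With 117 pairs of 137 reactions of this class counted, 5.1 kcal/mol is the median size of a barrier's move and 0.7 kcal/mol that of a gap's; eight of ten gaps move by 1.3 kcal/mol or less; 85 of the pairs have a gap that is called in electronic energy: in free energy the order is kept in 71 of these, turned round in none and too close to call in 14; this pair is among those counted.

If a further pair of this class is in question, carry the gap over from electronic energy to free energy unchanged and allow 1.3 kcal/mol, which covers eight cases of ten; the barriers themselves move at least twice as far: 5.1 kcal/mol in the median against 0.7 kcal/mol; the 1.3 kcal/mol comes from the spread of the gaps' moves and says nothing of the error of the harmonic treatment.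

For this pair the gap's move is 0.6 kcal/mol: within the 1.3 kcal/mol that covers eight cases of ten; the order of the two is called in electronic energy and too close to call in free energy.

How often such an estimate holds was counted on some computed cases of the class; for further cases it may hold less often.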